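`C[CH:9]=[CH2:3].O=[C:1](O)[CH:8](O)[OH:7]>>O[CH:8]=[O:7].C[CH:9]([C:1](=O)O)[CH3:3]` Of the three places along the path, is it at the transition state that the carboxyl carbon of the diol acid is most negative? As drawn, propene meets dihydroxyacetic acid, and formic acid and isobutyric acid leave. C3-H7 and C9-C1 form, while H7-O7 and C1-C8 break. The reacting atoms form a ring of six atoms at the transition state. In the calculation, each end of the path is one complex in which the molecules lie side by side.

Reactant end of the path, transition state, product end: in that order, the named atoms' IAO charges, at B3LYP-D3(BJ)/def2-SVP, in e: H7 0.35, 0.24, 0.14; O7 -0.52, -0.46, -0.43; C8 0.24, 0.30, 0.42; C1 0.52, 0.41, 0.53; C9 -0.10, -0.01, -0.13; C3 -0.32, -0.40, -0.38. C1 is the carbon of the carboxyl group, bonded in the acid to the carbon that bears two hydroxyl groups; C1 is more negative at the transition state than at either end of the path: by 0.11 e than at the reactant end, by 0.12 e than at the product end. H7 is the hydrogen of one of these hydroxyl groups, and among the named atoms H7 and C1 have become more negative on the way to the transition state, by 0.11 e and 0.11 e, more than any other.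

Bond by bond, the Wiberg order (IAO basis, at B3LYP-D3(BJ)/def2-SVP) at the reactant end of the path, the transition state, the product end: C3-H7 0.02, 0.57, 0.96; C9-C1 0.00, 0.34, 0.95; H7-O7 0.81, 0.30, 0.00; C1-C8 0.90, 0.54, 0.00; C8-O7 1.02, 1.35, 1.83; C9-C3 1.94, 1.31, 1.01. H7-O7 is the hydroxyl bond of the acid and C9-C1 joins the inner alkene carbon to the carboxyl group; at the transition state H7-O7, which breaks, has gone through 63% of its change in bond order, the most among the bonds that form or break, and C9-C1, which forms, through 36%, the least. The transition state has a single imaginary frequency of 1077i cm-1; of the stretching of the four forming and breaking bonds in that mode H7-O7 makes up the largest share, 54%. The Wiberg orders of an atom's own changing bonds, summed at the reactant end of the path, then at the transition state, then at the product end: C1 (C9-C1 and C1-C8): 0.90, 0.88, 0.95, with less than 0.10 between the three; H7 (C3-H7 and H7-O7): 0.83, 0.87, 0.96, with a value at the transition state that is neither its lowest nor its highest by as much as 0.10. Of every 100 named atoms, in the steps computed for this set as this one was, that have two or more changing bonds and are more negative at the transition state than at either end of the path, the sum of these bonds' orders is lowest at the transition state, by 0.10 or more against both ends, in 95, neither lowest nor highest by that much in 5, and highest in 0; C1 is one of the 5 in which it is neither. For the passage of the carboxyl group and H7 onto the alkene the calculation gives a barrier of 60.6 kcal/mol in electronic energy above the separated molecules at ωB97M-V/def2-TZVP//B3LYP-D3(BJ)/def2-SVP in the gas phase.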